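We start with what the forecaster can see, and what it cannot. It sees two structures, the bonds that change, the level and the medium, and it sees no number of the calculation. So we put the same thing on the board: `CC(C)[N:8]=[N+:9]=[N-:2].C[C:4]#[C:6]c1ncco1>>CC(C)[n:8]1[n:9][n:2][c:6](-c2ncco2)[c:4]1C`.

As drawn, from left to right, this step is a 1,3-dipolar cycloaddition of an azide to an alkyne.

Partner A is `CC(C)[N:8]=[N+:9]=[N-:2]`, which bears N2, N8 and N9, and partner B is `C[C:4]#[C:6]c1ncco1`, which bears C4 and C6. In partner A, N8 bears the isopropyl group, N9 stands in the middle of the chain and N2 is the terminal nitrogen. In partner B, C4 bears the methyl group, C6 bears the oxazole ring, and a triple bond joins the two carbons. The new bonds are N8-C4 and N2-C6, and N8, N9, N2, C6 and C4 then make up a ring of five atoms in the product.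

Let us follow the forecaster from here, with the structures alone. The forecaster mistook the terminal nitrogen N2 for the nucleophilic end of the dipole, which in an azide is the substituted nitrogen, here N8. It argued that the oxazole ring would withdraw electrons and, mistakenly, that this would make C6 the more electrophilic alkyne carbon, whereas such an acceptor makes the far carbon, C4, the more electrophilic one. On those premises, it expected the pairing of N2 with C6 to be the more advanced bond at the transition state. The forecaster judged that the isopropyl group and the methyl group would both release electrons slightly, and it expected N8-C4 to lag. N2-C6 should then be noticeably shorter than N8-C4.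

For the height of the barrier, the forecaster reasoned that the azide would have to bend and the alkyne would have to distort out of linearity. It expected the oxazole ring to give only partial activation, and it expected a shallow complex at the reactant end. The forecaster inferred its barrier from those costs. For the look of the transition state, the forecaster pictured two long bonds and a ring only partly formed. It pictured the alkyne as bent and not yet a double bond. The forecaster concluded that the transition state would be central, neither early nor late.

Now we turn to the calculation and begin with the saddle point itself, which carries a single imaginary frequency of 377i cm-1. Along the reaction coordinate, the path runs in one stage. Of the stretching of the two forming bonds in the imaginary mode, N8-C4 makes up 40%, and of the stretching of the two forming bonds in the imaginary mode, N2-C6 makes up 60%.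

We take the forming bonds one at a time. The optimised structure has N8-C4 at 2.18 Å at the transition state. The forecast of 2.32 Å for N8-C4 is 0.14 Å longer than the calculated value and counts as a hit.

On the other side of the ring we find N2-C6 at 2.24 Å. The forecast of 2.18 Å for N2-C6 is 0.06 Å shorter than the calculated value and counts as a hit.

Setting the two side by side, N8-C4 at the transition state, 2.18 Å, is shorter than N2-C6, 2.24 Å. The blind forecast that N2-C6 would be noticeably shorter than N8-C4 does not hold. For scale, we write beside them N8-C4 at 1.36 Å at the product end of the path and N2-C6 at 1.37 Å.

How far have the bonds come? Bond orders are Wiberg bond orders in the IAO basis and charges are IAO charges, at B3LYP-D3(BJ)/def2-SVP. On the board we now write a bond order of 0.27 for N8-C4 at the transition state and a bond order of 0.27 for N2-C6. Within the azide chain and the alkyne we have a bond order of 1.46 for N8-N9, a bond order of 2.15 for N9-N2 and a bond order of 2.39 for C4-C6. N8-C4 has covered 21% of the way to its product bond order, and N2-C6 has covered 20% of the way to its product bond order. The pair shows a synchronicity of 0.98 at the transition state.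

The blind forecast that the transition state would be central does not hold: the transition state is early.

That leaves the energies, and we fix the convention before we write any down. The level is B3LYP-D3(BJ)/def2-TZVP//B3LYP-D3(BJ)/def2-SVP in the gas phase and the energies are given in electronic energy, unless something else is named; a barrier is counted from the complex of the two partners. Over the whole path we have a reaction energy in electronic energy between the minima at the two ends of the path at B3LYP-D3(BJ)/def2-TZVP//B3LYP-D3(BJ)/def2-SVP in the gas phase that comes to -63.7 kcal/mol.

Then comes the climb itself. With the saddle point and the minima on both sides kept as optimised at B3LYP-D3(BJ)/def2-SVP, the barrier in electronic energy above the complex of the two partners in the gas phase comes to 21.5 kcal/mol at B3LYP-D3(BJ)/def2-SVP, 23.6 kcal/mol at M06-2X/6-31G(d), 24.1 kcal/mol at ωB97M-V/def2-TZVP, 24.9 kcal/mol at ωB97X-D/6-311+G(d,p) and 23.0 kcal/mol at B3LYP-D3(BJ)/def2-TZVP.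

The blind forecast of 26.5 kcal/mol for the barrier in electronic energy above the complex of the two partners at B3LYP-D3(BJ)/def2-TZVP//B3LYP-D3(BJ)/def2-SVP in the gas phase lies 3.5 kcal/mol over the calculated value.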